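Which groups sit on or next to the reacting atoms in `O=C1CC[N+:8](=[CH2:2])[N-:4]1.Fc1ccc([C:5]#[CH:9])cc1>>O=C1CC[N:8]2[CH2:2][CH:9]=[C:5](c3ccc(F)cc3)[N:4]12`? C2 is a methylene carbon on N8, N4 is bonded to N8 and to a carbonyl carbon, C5 bears a para-fluorophenyl group, and C9 bears one hydrogen.

As drawn, from left to right, this step is a 1,3-dipolar cycloaddition of an azomethine imine to an alkyne.

What is the left-hand molecule, `[CH2:2]=[N+:8]1CCC(=O)[N-:4]1`? It is a five-membered ring of a carbonyl carbon, two methylene carbons and two adjacent nitrogens, with one further methylene carbon outside the ring. The formal positive charge stands on N8, which holds C2 by a double bond, and the formal negative charge stands on N4.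

What is its partner, `[CH:9]#[C:5]c1ccc(F)cc1`? It is a terminal alkyne on a benzene ring, with a fluorine para to the alkyne, and C9-C5 is a triple bond.

Which bonds are new on the product side, and which are gone? C2-C9 forms. N4-C5 forms. No drawn bond breaks outright: C2-N8 drops to a single bond, and C9-C5 is a double bond on the product side.

What is the product, `O=C1CC[N:8]2[CH2:2][CH:9]=[C:5](c3ccc(F)cc3)[N:4]12`? It has two five-membered rings that share a nitrogen-nitrogen bond, and it carries no formal charge. C2 stands as a methylene carbon between N8 and C9. C5 is an alkene carbon bonded to N4, C9 and the para-fluorophenyl group, and C9 is the alkene carbon with the hydrogen. N4 and N8 are each neutral, with three single bonds apiece.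

The geometries come from B3LYP-D3(BJ)/def2-SVP and stay the same at both levels; the energies are electronic, in the gas phase; by reaction energy is meant the difference between the separate, relaxed molecules of the two sides.

This step's reaction energy reads -60.0 kcal/mol at B3LYP-D3(BJ)/def2-SVP and -50.3 kcal/mol at B3LYP-D3(BJ)/def2-TZVP: the reaction energy shifts by +9.7 kcal/mol.

Over 448 counted steps of this class, the median shift is +9.2 kcal/mol, with eight of ten between +8.2 kcal/mol and +10.2 kcal/mol; among those counted, this step lies inside that span.

For a further step in this class, its reaction energy at B3LYP-D3(BJ)/def2-SVP plus 9.2 kcal/mol stands for the one at B3LYP-D3(BJ)/def2-TZVP, allowing 1.0 kcal/mol, as far as that span reaches from the median; that margin is on the change of level alone.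

Applied to this step, the rule turns -60.0 kcal/mol into -50.8 kcal/mol (plus 9.2 kcal/mol), against -50.3 kcal/mol at B3LYP-D3(BJ)/def2-TZVP; the two values lie 0.5 kcal/mol apart, inside the margin; the rule aside, 9.7 kcal/mol separates the value at B3LYP-D3(BJ)/def2-SVP from the value at B3LYP-D3(BJ)/def2-TZVP.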